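`N[CH:3](O)[CH2:7][OH:1]`

Read as drawn, the reactant is a chain of two carbons with heteroatoms on both of them. C3 carries an amino group, a hydroxyl group and one hydrogen. Its neighbour C7 is a methylene carbon and bears the second hydroxyl group, whose oxygen is O1 and whose hydrogen is H1. The reaction as drawn is `N[CH:3](O)[CH2:7][OH:1]>>N[CH2:3]O.[O:1]=[CH2:7]`. The right-hand side holds two molecules: `N[CH2:3]O`, in which C3 keeps its amino and hydroxyl groups, and `[CH2:7]=[O:1]`, which contains C7 and O1. Four bonds are involved. C3-H1 forms, O1-H1 breaks, C3-C7 breaks, and C7-O1 rises to a double bond. H1 thus passes from O1 to C3, and the two carbons part. The nitrogen and the oxygen on C3 hold no bond that changes. At the transition state the reacting atoms form a ring of four atoms: C3, C7, O1 and H1.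

What might be foreseen from these structures alone? The forecaster reasoned that a hydrogen moving within so small a ring would meet angles far from any comfortable orbital overlap. It thought that C3 would take on carbanion-like character as it accepted the hydrogen, and that its amino and hydroxyl groups would push against this. The oxygen end was thought to be the less demanding one. From these demands the forecaster inferred a value for the barrier. The forecaster reasoned that the hydroxyl hydrogen would be the most mobile participant. O1-H1 should lengthen first, and C3-H1 should form only then. The forecaster judged that the transition state would be late, since the cleavage of C3-C7 would finally release the products. It expected the whole motion to run in one stage through one transition state.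

Two conventions apply to everything that comes next. Barriers are counted from the minimum at the reactant end of the path; unless something else is named they are given in electronic energy, in the gas phase, at B3LYP-D3(BJ)/def2-SVP. Likewise, by bond order is meant the Wiberg bond order in the IAO basis.

Three bonds can be followed along the path by length and bond order: C3-H1, O1-H1 and C3-C7. The opening point of the stretch is the place to begin. 3% into the stretch of the path in which the bonds change, the electronic energy at B3LYP-D3(BJ)/def2-SVP in the gas phase stands at 43.7 kcal/mol above the minimum at the reactant end of the path; C3-H1 is 2.02 Å long (bond order 0.01), O1-H1 is 0.98 Å long (0.82), C3-C7 is 1.89 Å long (0.86).

How high does the path reach? The calculation gives a barrier of 95.7 kcal/mol in electronic energy above the minimum at the reactant end of the path at B3LYP-D3(BJ)/def2-SVP in the gas phase. Beside it stands a barrier of 98.3 kcal/mol in electronic energy above the minimum at the reactant end of the path at ωB97M-V/def2-TZVP//B3LYP-D3(BJ)/def2-SVP in the gas phase. On the height of the saddle point, the blind forecast of 70.0 kcal/mol for the barrier in electronic energy above the minimum at the reactant end of the path at B3LYP-D3(BJ)/def2-SVP in the gas phase came out 25.7 kcal/mol too low.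

Where on the path does that maximum lie? The transition state lies at 31% of the stretch of the path in which the bonds change. What, then, is the state of the bonds at that place? At the transition state, C3-H1 is less advanced than O1-H1; at the transition state, C3-H1 is less advanced than C3-C7. The blind forecast that the transition state would be late does not hold: judged by how far the bond changes have come, the transition state is central.

Each of the three bonds also has its own mark on the stretch: C3-H1 reaches half of its change at 43% of the stretch of the path in which the bonds change, O1-H1 reaches half of its change at 23% of that stretch, and C3-C7 reaches half of its change at 29% of that stretch. As for the sequence, the blind forecast that O1-H1 would change before C3-H1 along the path has the numbers leaning in its favour: they put O1-H1 ahead, though not by enough on every measure for a firm call. Over the whole path, the forecast that the path would run in one stage holds: the path runs in one stage.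

Beyond the transition state, the same three bonds can be read once more, at a point where the energy profile has passed its maximum. 49% into the stretch of the path in which the bonds change, the electronic energy at B3LYP-D3(BJ)/def2-SVP in the gas phase stands at 76.0 kcal/mol above the minimum at the reactant end of the path; C3-H1 is 1.13 Å long (bond order 0.56), O1-H1 is 1.71 Å long (0.01), C3-C7 is 2.03 Å long (0.19). At 49% of that stretch the path is not yet at its end: the energy there lies 60.9 kcal/mol above the minimum at the product end of the path. The full step carries a reaction energy of 15.1 kcal/mol in electronic energy between the minima at the two ends of the path at B3LYP-D3(BJ)/def2-SVP in the gas phase.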